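One position varies in this series: the group on the carbonyl carbon of a ketone whose other side carries a terminal alkene. Five groups are tried there: vinyl in `C=CC(=O)C=C`, tert-butyl in `C=CC(=O)C(C)(C)C`, cyclopropyl in `C=CC(=O)C1CC1`, isopropyl in `C=CC(=O)C(C)C` and 2-furyl in `C=CC(=O)c1ccco1`. Each ketone meets one and the same partner, `[CH:3]#[N+:2][CH2-:6]`. That partner is a chain of three heavy atoms: a positive nitrogen N2 in the middle, C3 triply bonded to it, and a methylene end C6 with the negative formal charge.

What has to be known about the change itself? The structures alone answer that, and the vinyl member can stand for all five: `[CH:3]#[N+:2][CH2-:6].C=CC(=O)[CH:4]=[CH2:9]>>C=CC(=O)[C@H:4]1[CH:3]=[N:2][CH2:6][CH2:9]1`. Two bonds form, C3-C4 and C6-C9, and C4-C9 drops to a single bond. C4 is the alkene carbon joined to the carbonyl carbon, and C9 is the terminal methylene. Which end of the chain takes which alkene carbon is also drawn: C3 goes to C4, and C6 goes to C9. The product is a five-membered ring with one nitrogen and one carbon-nitrogen double bond. The partner carries formal charges on two atoms, and the product carries none.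

Where does the varied group stand relative to these atoms? Its attaching atom lies two bonds from C4 and three from C9, and none of its own bonds is among those that change. The groups can be sorted in two ways as drawn. By the attaching atom, vinyl and 2-furyl put a doubly bonded carbon on the carbonyl carbon, while tert-butyl, cyclopropyl and isopropyl put a saturated carbon there. By shape, cyclopropyl and 2-furyl are rings, of three and five atoms, while the other three are open. The vinyl member needs a second look: its ketone carries a vinyl group on each side of the carbonyl carbon. The labels C4 and C9 mark the arm that reacts, and the other stays a vinyl group in the product `C=CC(=O)[C@H]1C=NCC1`.

So the questions are plain. How high is the barrier for each group? Do the saturated groups stand apart from the doubly bonded ones, or the rings from the open groups? The drawn structures leave all of this open, and a height has to come from the calculation. What follows is electronic energy at ωB97M-V/def2-TZVP on geometries from B3LYP-D3(BJ)/def2-SVP in the gas phase wherever nothing else is named, with each barrier counted from the separated molecules.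

Start with one group from each sorting by attaching atom. In the calculation, the barrier in electronic energy above the separated molecules at ωB97M-V/def2-TZVP//B3LYP-D3(BJ)/def2-SVP in the gas phase for the vinyl member, -0.2 kcal/mol, is lower than that for the tert-butyl member, 0.9 kcal/mol. Next come the two members whose attaching carbon bears two carbons and one hydrogen: the barrier in electronic energy above the separated molecules at ωB97M-V/def2-TZVP//B3LYP-D3(BJ)/def2-SVP in the gas phase for the cyclopropyl member, 0.3 kcal/mol, and that for the isopropyl member, 0.3 kcal/mol, are about the same. The 2-furyl group remains, with a 0.1 kcal/mol barrier in electronic energy above the separated molecules at ωB97M-V/def2-TZVP//B3LYP-D3(BJ)/def2-SVP in the gas phase for the 2-furyl member. How wide is the whole spread? It comes to a range of 1.1 kcal/mol between the lowest and the highest value of the barrier in electronic energy above the separated molecules at ωB97M-V/def2-TZVP//B3LYP-D3(BJ)/def2-SVP in the gas phase in the series.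

A spread alone names nothing that goes with it. Which other quantity changes from member to member? Start with the reaction energy. In rising order of the reaction energy in electronic energy between the separate, relaxed molecules of the two sides at ωB97M-V/def2-TZVP//B3LYP-D3(BJ)/def2-SVP in the gas phase: the 2-furyl member, -76.1 kcal/mol, and the cyclopropyl member, -76.0 kcal/mol, and the isopropyl member, -75.6 kcal/mol, and the vinyl member, -75.6 kcal/mol, and the tert-butyl member, -75.5 kcal/mol, about the same.

Then the geometry: how long are the two new bonds at the saddle point? Take the two members compared above. In the optimised structures, C6-C9 at the transition state of the vinyl member, 2.36 Å, is shorter than C3-C4, 2.55 Å, and C3-C4 at the transition state of the tert-butyl member, 2.57 Å, is longer than C6-C9, 2.35 Å. Beside these stand lengths of 2.54 Å for C3-C4 and 2.36 Å for C6-C9 at the transition state of the isopropyl member. The two ring groups give lengths of 2.54 Å for C3-C4 and 2.38 Å for C6-C9 at the transition state of the cyclopropyl member and lengths of 2.54 Å for C3-C4 and 2.38 Å for C6-C9 at the transition state of the 2-furyl member.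

A distance is one measure of a forming bond, and its bond order is another; the bond orders are of Wiberg's kind, in the IAO basis, at B3LYP-D3(BJ)/def2-SVP. How far has each new bond come? For the vinyl group, C3-C4 stands at 16% of its change in bond order at the transition state of the vinyl member, and C6-C9 stands at 27% of its change in bond order. Turning to an open saturated group, C3-C4 stands at 17% of its change in bond order at the transition state of the isopropyl member, and C6-C9 stands at 27% of its change in bond order. Among the rings, C3-C4 stands at 16% of its change in bond order at the transition state of the cyclopropyl member, and C6-C9 stands at 26% of its change in bond order.

One question is left: where on the path does the saddle point stand? The transition state is early in all five members.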